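I start at the reactant end of the path, with the two partners as drawn. The step in front of me: `COC(OC)[C:10](C)=[CH2:9].C[C:7](=[O:1])[O:2][OH:8]>>COC(OC)[C@:10]1(C)[CH2:9][O:8]1.C[C:7]([OH:1])=[O:2]`. The step drawn here, read from left to right, is an epoxidation of an alkene by a peracid (the Prilezhaev reaction).

I read the left side. C9 is a methylene end, double-bonded to C10. C10 carries a methyl group and a carbon with two methoxy groups. In the peracid, C7 carries a methyl group, O1 as the carbonyl oxygen, and O2. O2 is joined to O8, and O8 carries H8.

Now the right side. O8 sits on both C9 and C10. The product from the alkene holds a three-membered ring. The former H8 sits on O1. I list what that takes. C9-O8 forms. C10-O8 forms. H8-O1 forms. O8-H8 breaks and O8-O2 breaks. C9-C10 drops to a single bond. C7-O1 drops to a single bond, and O2-C7 rises to a double bond. So O8 passes from the peracid to the double bond, and H8 passes from O8 to O1. What is open to me is where the transition state lies and what order the bonds take.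

I fix my terms now. The setting, unless another is named: electronic energy, B3LYP-D3(BJ)/def2-SVP, the gas phase; a barrier is measured from the complex of the two partners. The bond orders are of Wiberg's kind, in the IAO basis.

Where does the transition state lie? 39% of the stretch of the path in which the bonds change lies before the transition state. The atom to watch there is O8. The point at 39% of the stretch of the path in which the bonds change has an electronic energy at B3LYP-D3(BJ)/def2-SVP in the gas phase of 16.8 kcal/mol above the complex of the two partners, with 2.05 Å for C9-O8 (bond order 0.34), 2.08 Å for C10-O8 (0.28), 1.66 Å for H8-O1 (0.14), 1.01 Å for O8-H8 (0.71), 1.85 Å for O8-O2 (0.50). For the climb, the calculation has a barrier in electronic energy above the complex of the two partners at B3LYP-D3(BJ)/def2-SVP in the gas phase that comes to 16.8 kcal/mol. Beside it stands a barrier in electronic energy above the complex of the two partners at ωB97M-V/def2-TZVP//B3LYP-D3(BJ)/def2-SVP in the gas phase that comes to 26.4 kcal/mol.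

How far have C9-O8 and the other changing bonds come at the transition state? Judged by how far the bond changes have come at the transition state, 27% on average (under 40% early, over 60% late), the transition state is early; the per cent of the stretch says where it lies on the way, which is another measure. Which has come further there, O8-O2 or H8-O1? At the transition state, H8-O1 is less advanced than O8-O2.

Do C9-O8, C10-O8, H8-O1, O8-H8 and O8-O2 change together or one after the other? Along the path O8-O2 changes before O8-H8. I commit to that and take O8-O2 by itself: O8-O2 reaches half of its change at 41% of the stretch of the path in which the bonds change. Now O8-H8: O8-H8 reaches half of its change at 84% of that stretch. What about H8-O1 and O8-H8? Along the path H8-O1 and O8-H8 change together. Along the path the bonds change in one stage.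

The bond to look at now is H8-O1. The point at 77% of the stretch of the path in which the bonds change has an electronic energy at B3LYP-D3(BJ)/def2-SVP in the gas phase of 1.0 kcal/mol above the complex of the two partners, with 1.68 Å for C9-O8 (bond order 0.75), 1.76 Å for C10-O8 (0.64), 1.47 Å for H8-O1 (0.30), 1.14 Å for O8-H8 (0.54), 2.19 Å for O8-O2 (0.10). The point at 77% of that stretch is not the path's end: its energy stands 58.3 kcal/mol above the minimum at the product end of the path. The calculation closes with a reaction energy of -57.3 kcal/mol in electronic energy between the minima at the two ends of the path at B3LYP-D3(BJ)/def2-SVP in the gas phase.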